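In `O[CH:3]=[O:2].N/[CH:6]=[CH:5]\O>>N[CH:6]1[C@H:3](O)[O:2][C@H:5]1O`, C6-C3 and C5-O2 are the two bonds to be made, while C5-C6 and C3-O2 each drop to a single bond. A class here gathers steps in which the same bonds change; in this step a carbon-carbon bond forms, a carbon-oxygen bond forms, a carbon-carbon double bond becomes a single bond and a carbon-oxygen double bond becomes a single bond; its fellow members are steps that start from two molecules, from a public data set, recomputed here. The sorting looks at the changing bonds and at which of them share an atom, at nothing beyond in the molecules; the members hold up to 10 non-hydrogen atoms. One reactant is formic acid, `[O:2]=[CH:3]O`: its carbon C3 carries a hydrogen and a hydroxyl group and is doubly bonded to the carbonyl oxygen O2. The other reactant is an enol, `N/[CH:6]=[CH:5]\O`, with two carbons joined by the double bond C5-C6. C6 carries an amino group and a hydrogen, C5 carries a hydroxyl group and a hydrogen, and the amino and hydroxyl groups are drawn cis across the double bond. At the saddle point the reacting atoms form a ring of four atoms. The product, `N[CH:6]1[C@H:3](O)[O:2][C@H:5]1O`, is an oxetane whose four-membered ring holds C6, C3, O2 and C5. The carbonyl oxygen O2 is now the ring oxygen, linking C3 and C5, and each of these two carbons bears a hydroxyl group and a hydrogen, while C6 bears the amino group and a hydrogen. C3 and C5 are drawn with a defined configuration, C6 with none. Barriers from the separated molecules, in electronic energy, in the gas phase, on geometries optimised at B3LYP-D3(BJ)/def2-SVP. -1.4 kcal/mol: by so much this step's barrier moves from M06-2X/def2-TZVP, 52.6 kcal/mol, to ωB97M-V/def2-TZVP, 51.2 kcal/mol. In its class, 193 steps computed alike, the same change comes to -1.5 kcal/mol in the median and to between -2.3 kcal/mol and -0.9 kcal/mol in eight of ten: this step lies inside that span. Take the barrier at M06-2X/def2-TZVP of a next step computed alike and add the median of its class; the barrier at ωB97M-V/def2-TZVP should lie within 0.8 kcal/mol of that: it held in eight of ten or more of these steps. Taken as it is, this step's barrier at M06-2X/def2-TZVP misses the one at ωB97M-V/def2-TZVP by 1.4 kcal/mol; adding the median gives 51.1 kcal/mol and leaves 0.1 kcal/mol: within the allowance. This step belongs to the 193 steps counted.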